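How high is the barrier when a ring swings around the single bond that carries it? Turn to the drawing and start with `C(CC)N(c1c([n:8][c:6]([c:9]2[cH:3]cccc21)-[c:2]1[cH:4]ccc[c:7]1[Cl:5])C)CCC`, case A, where a benzene ring bearing a chlorine hangs by C2 from C6 of an isoquinoline, with a dipropylamino group and a methyl group on the far side of that ring system. Now look at `[n:13]1c([nH]c(=O)c2[c:16]1[n:14]([n:15]c2SC)-[c:10]1[cH:11]c(cc[c:17]1[Cl:12])Cl)C`, case B, where a benzene ring bearing two chlorines hangs by C10 from N14, a ring nitrogen of a pyrazole fused to a pyrimidinone, with a methylthio group on the pyrazole and a methyl group on the pyrimidinone. Each shows a rotation about the bond between two aromatic rings, by way of the flat form. In both drawings the swinging half is a chlorinated benzene ring, and its partner is a fused ring system with a ring nitrogen next to the atom of attachment. OrbMol v2 (a neural network potential) yielded structures and energies. The difference lies in the axis itself: case A joins carbon to carbon along C2-C6 on the pyridine ring of the isoquinoline, while case B joins nitrogen to carbon along N14-C10 on a pyrazole, and its further chlorine sits away from the axis.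

Put your finger on C2-C6 and take case A in turn. Who stands beside the axis? Of the four atoms beside the axis of case A, C4 bears a hydrogen, C7 bears a chlorine, N8 is bare and C9 belongs to a fused ring. Which atoms meet as the ring sweeps through? Going through the plane brings C7 of case A past N8 and C4 past C9. The angle between the two ring planes of case A reads 12° in the transition structure, against about 70° in the form it leaves and about 70° in the form it reaches. At the saddle point the dihedral angle C7-C2-C6-C9 of case A comes to 165°. At the transition state, where C7 of case A meets N8, Cl5···N8 is down to 2.78 Å, and where C4 of case A passes C9, H4···H3 closes to 1.64 Å at the transition state. C2-C6 of case A reads 1.51 Å in the transition state, against 1.49 Å in the form it leaves and 1.49 Å in the form it reaches. At the transition state the angle C2-C6-N8 of case A comes to 114°; it is 116° in the form it leaves and 116° in the form it reaches. Now turn to the energy. Barriers count from the starting form, in gas-phase electronic energy. On that scale you read a 19.4 kcal/mol barrier for case A. Each barrier comes from one starting conformer only. The end of case A lies at 0.2 kcal/mol against the start, which counts as level.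

Now walk around the other axis in the same way. What flanks N14-C10? Around N14-C10 of case B, N15 is bare, C16 belongs to a fused ring, C11 bears a hydrogen and C17 bears a chlorine. And who faces whom? At the transition state C16 of case B faces C11 and N15 faces C17. In the form it leaves the twist of one ring against the other of case B is about 60°, at the transition state 1°, in the form it reaches about 65°. At the saddle point the torsion angle C16-N14-C10-C17 of case B comes to -179°. Where C16 of case B passes C11, N13···H11 closes to 2.08 Å at the saddle point, and at the saddle point, where N15 of case B meets C17, N15···Cl12 is down to 2.84 Å. N14-C10 of case B reads 1.43 Å at the transition state, against 1.42 Å in the form it leaves and 1.42 Å in the form it reaches. The angle N14-C10-C17 of case B moves from 121° through 124° in the transition structure to 121°. Here you find a climb of 7.7 kcal/mol to the saddle point for case B. The end minus the start of case B is 0.8 kcal/mol, too little to call one the lower. One transition state was located for each molecule, and more may exist. Behind both sets of figures stands a single method. The potential mimics ωB97M-V in def2-TZVPD. Now set the two cases side by side. From case B to case A the barrier goes up by 11.7 kcal/mol. Before you read that gap, look once again at both drawings and their two axes. These are different molecules, so a gap in barrier need not come from the axis alone.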